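How high is the barrier of the step `CC(C)(c1ccco1)[CH:9]=[O+:3][BH3-:6]>>CC(C)(c1ccco1)[CH2:9][O:3][BH2:6]`, how long are its two changing bonds at the transition state, and where along the path does that transition state stand?

The forecaster could see the structures, the bonds that change, the level, the medium and what was asked; it could see no number of the calculation. The drawing offers the following. On the left O3 is bonded to B6 and doubly bonded to C9, with a formal positive charge on O3 and a formal negative charge on B6. B6 carries three hydrogens, of which H6 is the one that moves. C9 carries one hydrogen and a quaternary carbon, and that carbon bears two methyl groups and a furan ring. On the right C9 carries two hydrogens, O3 is singly bonded to C9 and to B6, and B6 keeps two hydrogens and has no formal charge. H6-C9 forms, B6-H6 breaks, and C9-O3 drops to a single bond. As drawn, from left to right, this step is a hydride shift from boron to carbon in the Lewis adduct of a borane and a carbonyl compound.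

The forecaster reasoned that the hydride would already be held close to the electrophilic carbon C9. It reasoned that boron would be eager to release that hydride and regain a trigonal shape. The forecaster expected a partial positive charge on C9 to make hydride acceptance easy. From these points the forecaster concluded that the barrier should be low. Next the forecaster argued that the step would be strongly exothermic because a weak dative complex would give way to a strong oxygen-boron single bond and a new carbon-hydrogen bond. It concluded that the transition state should be early and should resemble the reactant. The boron-hydrogen bond was expected to be only moderately stretched, and the new carbon-hydrogen bond was expected to be still long.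

Now the calculation, starting from the lengths of the two bonds. The hydride starts out on boron, and the optimised structure has a B6-H6 distance of 1.22 Å at the reactant end of the path. How does that bond look at the top of the climb? Next comes a B6-H6 distance of 1.24 Å at the transition state. The forecast of 1.33 Å for B6-H6 was 0.09 Å too long, which counts as a hit.

The hydride's new partner is C9, and the finished bond shows an H6-C9 distance of 1.10 Å at the product end of the path. Against that stands an H6-C9 distance of 2.08 Å at the transition state. The forecast of 1.50 Å for H6-C9 was 0.58 Å too short.

The bond orders are of Wiberg's kind, in the IAO basis and the charges are IAO charges, at B3LYP-D3(BJ)/def2-SVP. How far has each bond come at the top of the climb? Here stand B6-H6 with a bond order of 0.87 at the transition state and H6-C9 with a bond order of 0.06. Around O3 stand C9-O3 with a bond order of 1.51 and B6-O3 with a bond order of 0.55. H6-C9 has made 4% of its change in bond order, and B6-H6 has made 9% of its change in bond order. On average the two forming and breaking bonds stand at 7% of their change in bond order. The blind forecast that the transition state would be early holds: the saddle point is early. As for the course of the step, the path runs in one stage.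

The remaining question is the energy. Energies are given in electronic energy with zero-point energy at ωB97M-V/def2-TZVP//B3LYP-D3(BJ)/def2-SVP in the gas phase, unless something else is named, and a barrier is counted from the minimum at the reactant end of the path. The whole step carries a -36.3 kcal/mol reaction energy in electronic energy with zero-point energy between the minima at the two ends of the path at ωB97M-V/def2-TZVP//B3LYP-D3(BJ)/def2-SVP in the gas phase. Two changes of medium come next. Going from the gas phase to the SMD (solvation model based on density) continuum model of toluene at B3LYP-D3(BJ)/def2-SVP, in electronic energy, raises the barrier, counted from the reactant at its lowest located minimum, by 1.8 kcal/mol. Going from the gas phase to the SMD (solvation model based on density) continuum model of acetonitrile at B3LYP-D3(BJ)/def2-SVP, in electronic energy, raises the barrier, counted from the reactant at its lowest located minimum, by 4.0 kcal/mol. The height of the climb itself is the final number, and on the geometries optimised at B3LYP-D3(BJ)/def2-SVP, the saddle point's and those of the minima on both sides, the barrier in electronic energy with zero-point energy above the minimum at the reactant end of the path in the gas phase comes to 14.1 kcal/mol at B3LYP-D3(BJ)/def2-SVP, 14.4 kcal/mol at B3LYP/6-31G(d), 13.3 kcal/mol at B3LYP-D3(BJ)/def2-TZVP, 12.4 kcal/mol at ωB97X-D/6-311+G(d,p) and 12.5 kcal/mol at ωB97M-V/def2-TZVP. The blind forecast of 7.0 kcal/mol for the barrier in electronic energy with zero-point energy above the minimum at the reactant end of the path at ωB97M-V/def2-TZVP//B3LYP-D3(BJ)/def2-SVP in the gas phase was 5.5 kcal/mol too low.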